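`C[Si](C)(C)O[C:5](=[CH2:2])[O:6][CH2:1]/[CH:7]=[CH:8]/C#N`

Start with the ring of six atoms in which the bonds change: C2, C5, O6, C1, C7 and C8. Here is the reaction as drawn: `C[Si](C)(C)O[C:5](=[CH2:2])[O:6][CH2:1]/[CH:7]=[CH:8]/C#N>>C[Si](C)(C)O[C:5]([CH2:2][C@H:8](C#N)[CH:7]=[CH2:1])=[O:6]`. As drawn, from left to right, this step is a Claisen-type [3,3]-sigmatropic rearrangement of an allyl vinyl or allyl aryl ether, sulfide or amine. In the reactant those six atoms form an open chain, with C2 and C8 at its two ends. C2 is a methylene end, double-bonded to C5. C5 carries two oxygens: O6, which stays in the ring, and a second one with the trimethylsilyl group on it, which lies outside. O6 is joined to C1, C1 to C7, and C7 is double-bonded to C8, which carries the cyano group.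

Now read the right-hand side of the drawing. C2 links C5 to C8, C8 holds the cyano group and C7, and C7 is double-bonded to C1, a methylene end. C5 is double-bonded to O6 and keeps the silylated oxygen. So you can name the changes. C2-C8 forms and O6-C1 breaks. C5-O6 rises to a double bond, and so does C1-C7. C2-C5 drops to a single bond, and so does C7-C8.

To follow these changes along the path, you need two conventions. The level is B3LYP-D3(BJ)/def2-SVP in the gas phase, the energies are given in electronic energy and a barrier is counted from the minimum at the reactant end of the path, unless something else is named. The bond orders are of Wiberg's kind, in the IAO basis.

Keep your eyes on the pair C2 and C8 and on the pair O6 and C1. The point at 25% of the stretch of the path in which the bonds change has an electronic energy at B3LYP-D3(BJ)/def2-SVP in the gas phase of 18.6 kcal/mol above the minimum at the reactant end of the path, with 2.63 Å for C2-C8 (bond order 0.11), 1.70 Å for O6-C1 (0.68).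

Where does the transition state lie? The transition state is reached at 38% of the stretch of the path in which the bonds change. Judged by how far the bond changes have come at the transition state, 38% on average (under 40% early, over 60% late), the transition state is early; the per cent of the stretch says where it lies on the way, which is another measure.

How high is it? The calculation gives a barrier of 21.4 kcal/mol above the minimum at the reactant end of the path, in electronic energy at B3LYP-D3(BJ)/def2-SVP in the gas phase. Beside it stands a barrier of 27.6 kcal/mol above the minimum at the reactant end of the path, in electronic energy at ωB97M-V/def2-TZVP//B3LYP-D3(BJ)/def2-SVP in the gas phase. At that saddle point the six atoms of the ring lie roughly as in the boat form of cyclohexane. The path has a single stage.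

Which of the two, O6-C1 or C2-C8, has come further at the transition state? At the transition state, O6-C1 is further along than C2-C8.

And along the path, do they change together or one after the other? Along the path C2-C8 lags behind O6-C1. O6-C1 is half changed at 37% of the stretch of the path in which the bonds change, and C2-C8 is half changed at 58% of that stretch.

Now look once more at C2-C8 and O6-C1. The point at 76% of the stretch of the path in which the bonds change has an electronic energy at B3LYP-D3(BJ)/def2-SVP in the gas phase of 4.9 kcal/mol above the minimum at the reactant end of the path, with 2.05 Å for C2-C8 (bond order 0.69), 2.30 Å for O6-C1 (0.08). The point at 76% of that stretch is not the path's end: its energy stands 35.4 kcal/mol above the minimum at the product end of the path. The step has a reaction energy of -30.5 kcal/mol between the minima at the two ends of the path, in electronic energy at B3LYP-D3(BJ)/def2-SVP in the gas phase.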